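`C=C(N)/[C:6](N)=[C:7](/[C:4]#N)[NH2:1]`

C6-C4 to be made, C7-C4 to be broken: those two bonds stand in the labelled reaction `C=C(N)/[C:6](N)=[C:7](/[C:4]#N)[NH2:1]>>C=C(N)[C:6](N)([C:4]#N)[C-:7]=[NH2+:1]`. Its class: steps of two public data sets, computed anew, in which bonds between the same elements form, break and change their order in the same pattern.

What is the reactant? It is an open chain of four carbons with two carbon-carbon double bonds, drawn without formal charges. A methylene end starts the chain, joined by a double bond to a carbon that bears an amino group. That carbon is singly bonded to C6. C6 bears a second amino group and is doubly bonded to C7. C7 bears the third amino group, through N1, and the cyano group, through C4. The triple bond from C4 to its nitrogen is drawn the same on both sides of the reaction.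

Which bonds change between the labelled atoms? C4 is bonded to C7 in the reactant and to C6 in the product. C6-C4 forms and C7-C4 breaks, so the cyano group stays whole and changes its carbon. C7-C6 drops to a single bond, and C7-N1 rises to a double bond.

What is new in the product? C6 now has four single bonds: to the carbon of the amino-substituted methylene end, to its amino group, to C4 and to C7. C7 has two neighbours, C6 and N1, and a formal negative charge. N1 keeps two hydrogens and has a formal positive charge.

What do the reacting atoms form at the saddle point? There, C4, C6 and C7 form a ring of three atoms. N1 lies outside that ring, and so does C7-N1, a bond that changes.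

Electronic energies in the gas phase, barriers from the minimum at the reactant end of the path; both levels on geometries from B3LYP-D3(BJ)/def2-SVP.

At B3LYP/def2-SVP this step's barrier is 65.4 kcal/mol, at B3LYP-D3(BJ)/def2-SVP 64.9 kcal/mol: a move by -0.5 kcal/mol.

The class's own record, 116 steps computed alike: a median move of -0.1 kcal/mol, eight of ten from -0.6 kcal/mol to +0.3 kcal/mol: this step lies inside that span.

The class's median move, -0.1 kcal/mol, is small: what counts on a next step of this class computed alike is the allowance: the barrier at B3LYP/def2-SVP with the median added came within 0.5 kcal/mol of the barrier at B3LYP-D3(BJ)/def2-SVP in eight of ten or more of these steps.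

On this step itself 65.4 kcal/mol with the median added gives 65.3 kcal/mol, 0.4 kcal/mol from the 64.9 kcal/mol at B3LYP-D3(BJ)/def2-SVP: within that allowance; taken as it is, the barrier at B3LYP/def2-SVP misses that at B3LYP-D3(BJ)/def2-SVP by 0.5 kcal/mol; this step is one of the 116 steps counted.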